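`COC(=O)[N:5]=[N+:1]=[N-:8].O=C1N(C2CC2)C(=O)[CH:2]=[CH:3]1`

The ring to hold in mind: N5, N1, N8, C2 and C3, the five reacting atoms of `COC(=O)[N:5]=[N+:1]=[N-:8].O=C1N(C2CC2)C(=O)[CH:2]=[CH:3]1>>COC(=O)[N:5]1[N:1]=[N:8][C@H:2]2C(=O)N(C3CC3)C(=O)[C@@H:3]12`. As drawn, from left to right, this step is a 1,3-dipolar cycloaddition of an azide to an alkene.

Reading the left side, `COC(=O)[N:5]=[N+:1]=[N-:8]` is the azide: a chain of three nitrogens, N5, N1 and N8, with the formal plus on N1 and the formal minus on N8. N5 is the nitrogen that carries the methoxycarbonyl group, and N8 is the terminal one. Then `O=C1[CH:3]=[CH:2]C(=O)N1C1CC1` is the alkene. C2 and C3 are its two double-bonded carbons, each with one hydrogen and each joined to a carbonyl carbon, in a five-membered ring that closes through a nitrogen bearing the cyclopropyl group.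

Now the right side, `COC(=O)[N:5]1[N:1]=[N:8][C@H:2]2C(=O)N(C3CC3)C(=O)[C@H:3]21`. Two bonds form: N5-C3 and N8-C2. Labels to keep straight: the nitrogen with the methoxycarbonyl group goes to C3, and the terminal nitrogen goes to C2. So a new five-membered ring closes, with three nitrogens in a row and two carbons, and it shares C3-C2 with the old ring. N5-N1 drops to a single bond, and so does C3-C2. N1-N8 is drawn as a double bond on both sides. The formal charges on N1 and N8 are gone in the drawn product, and the methoxycarbonyl and cyclopropyl groups are drawn unchanged.

For my later reading, here the level is B3LYP-D3(BJ)/def2-SVP in the gas phase, energies are told in electronic energy and a barrier is measured from the complex of the two partners, save where something else is named. Also, by bond order is meant the Wiberg bond order in the IAO basis.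

Two distances to watch along the path: N5-C3 and N8-C2. The point at 1% of the stretch of the path in which the bonds change has an electronic energy at B3LYP-D3(BJ)/def2-SVP in the gas phase of 10.0 kcal/mol above the complex of the two partners, with 2.50 Å for N5-C3 (bond order 0.06), 2.69 Å for N8-C2 (0.04).

Where does the transition state lie? The transition state is reached at 47% of the stretch of the path in which the bonds change.

How high does it stand? The calculation gives a 21.6 kcal/mol barrier at B3LYP-D3(BJ)/def2-SVP in the gas phase, in electronic energy, above the complex of the two partners. Beside it stands a 26.1 kcal/mol barrier at ωB97M-V/def2-TZVP//B3LYP-D3(BJ)/def2-SVP in the gas phase, in electronic energy, above the complex of the two partners.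

How far have the forming bonds got at that saddle point, and does that count as early or late? Early or late is judged here by the bond orders: on average the two forming bonds have come 38% of their way at the transition state (early under 40%, late over 60%), which makes it early; the place on the way, in per cent of the stretch, is a second measure.

As for the profile, the path has a single stage.

Now N5-C3 and N8-C2 again. The point at 97% of the stretch of the path in which the bonds change has an electronic energy at B3LYP-D3(BJ)/def2-SVP in the gas phase of 6.3 kcal/mol below the complex of the two partners, with 1.54 Å for N5-C3 (bond order 0.90), 1.60 Å for N8-C2 (0.90). At 97% of that stretch the path is not yet at its end: the energy there lies 8.9 kcal/mol above the minimum at the product end of the path. The calculation finds a -15.2 kcal/mol reaction energy at B3LYP-D3(BJ)/def2-SVP in the gas phase, in electronic energy, between the minima at the two ends of the path.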